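Bonds to make and break, by label, in `C1CC([C:3]#[N+:2][S-:7])C1.CC(C)(C)[C:8]#[CH:6]>>CC(C)(C)[c:8]1[s:7][n:2][c:3](C2CCC2)[cH:6]1`: C3-C6 and S7-C8 are the new bonds, C3-N2 and C6-C8 stay in place at reduced order, and nothing breaks outright. As drawn, from left to right, this step is a 1,3-dipolar cycloaddition of a nitrile sulfide to an alkyne. Notes on the partners, going by the drawing. The nitrile sulfide is a chain of three atoms: C3, N2, S7. C3 is triply bonded to N2 and carries a cyclobutyl group, a four-membered carbon ring attached through one of its ring carbons. N2 has the formal plus charge and S7 the formal minus charge. S7 is terminal, bonded to N2 alone. So the two ends of the chain are C3 and S7, and those are the atoms that take on new partners. The alkyne is a terminal one, with C6 and C8 joined by a triple bond. C6 bears a single hydrogen. C8 bears a tert-butyl group, a quaternary carbon with three methyl groups. The pairing as drawn: C3 bonds to C6, the hydrogen-bearing end, and S7 bonds to C8, the tert-butyl end. Both triple bonds, C3-N2 and C6-C8, end up as bonds of the new ring. New in the product is a five-membered ring of S7, N2, C3, C6 and C8: C3 now bears the cyclobutyl group, C6 its hydrogen and C8 the tert-butyl group, while S7 and N2 are neutral ring atoms with no substituent. Geometries from B3LYP-D3(BJ)/def2-SVP; on them electronic energies in the gas phase, barriers from the separated molecules. At B3LYP/def2-SVP this step's barrier is 13.7 kcal/mol, at B3LYP-D3(BJ)/def2-SVP 5.6 kcal/mol: a move by -8.1 kcal/mol. That move has a median of -8.1 kcal/mol in its class (298 steps computed alike) and runs from -10.0 kcal/mol to -6.1 kcal/mol in eight of ten: this step lies inside that span. In eight of ten or more of these steps the class's median, added to the barrier at B3LYP/def2-SVP, gave the barrier at B3LYP-D3(BJ)/def2-SVP to within 2.0 kcal/mol: on a next step of the class computed alike allow for that much. On this step itself 13.7 kcal/mol with the median added gives 5.6 kcal/mol, 0.0 kcal/mol from the 5.6 kcal/mol at B3LYP-D3(BJ)/def2-SVP: within that allowance.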